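Both reactions use the same aldehyde, `O=CCc1cc(F)cc(F)c1`, and the same four-carbon diene chain, and both join the two partners into a six-membered ring. The chloro member is drawn as `Cl/[CH:2]=[CH:1]/[CH:6]=[CH2:9].Fc1cc(F)cc(C[CH:7]=[O:5])c1>>Fc1cc(F)cc(C[C@H:7]2[CH2:9][CH:6]=[CH:1][C@H:2](Cl)[O:5]2)c1`. The nitro member starts from the diene `[CH2:9]=[CH:6]/[CH:1]=[CH:2]/[N+](=O)[O-]` and carries the same atom labels. In each, two bonds form: C9-C7 joins the methylene end of the diene to the aldehyde carbon, and C2-O5 joins the opposite end of the diene to the aldehyde oxygen. C7-O5, C1-C2 and C6-C9 drop to single bonds, C6-C1 rises to a double bond, and the ring holds C7, C9, C6, C1, C2 and O5.

The one group that differs stands on C2: a chlorine atom in one member, a nitro group in the other. C2 is itself an atom that gains a bond, to the oxygen, and the other new bond lies at the other end of the chain, with C9 three bonds away from C2. What does the exchange of this group do to the barrier? Does its effect reach both new bonds, or does it stay at C2-O5? What happens to the charges on the atoms that meet there? How far along is each structure, and where does each step end?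

Here energies are given in electronic energy at ωB97M-V/def2-TZVP//B3LYP-D3(BJ)/def2-SVP in the gas phase and a barrier is counted from the separated molecules, unless something else is named. The members are compared by their exo transition states, and the endo ones are left out. In the calculation, going from the chloro member to the nitro member raises the barrier in electronic energy above the separated molecules at ωB97M-V/def2-TZVP//B3LYP-D3(BJ)/def2-SVP in the gas phase by 3.5 kcal/mol, from 22.7 kcal/mol to 26.2 kcal/mol.

Each transition state can now be read on its own terms, beginning at the atom that bears the group. Charges are IAO charges and bond orders are Wiberg bond orders in the IAO basis, at B3LYP-D3(BJ)/def2-SVP. The bond at the carbon that bears the group is C2-O5, and in the optimised structures C2-O5 at the transition state of the chloro member, 2.08 Å, is longer than that bond at the transition state of the nitro member, 1.99 Å. At the other end of the chain stands C9-C7: the two members are about the same in the C9-C7 distance, the charge on C9 and the charge on C7, all at the transition state. Within the chloro structure the two new bonds can be set beside each other, and it has 2.00 Å for C9-C7 and 2.08 Å for C2-O5 at the transition state of the chloro member. As for their progress, at the transition state of the chloro member, C9-C7 is further along than C2-O5. The nitro structure has 2.02 Å for C9-C7 and 1.99 Å for C2-O5 at the transition state of the nitro member. Placed on the path from reactants to product, the transition state of the chloro member is early, and the transition state of the nitro member is central.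

The two atoms of C2-O5 carry charges that can be compared across the pair. At the carbon, the charge on C2 at the transition state of the nitro member, 0.05 e, is more positive than that at the transition state of the chloro member, -0.01 e. At the oxygen, the charge on O5 at the transition state of the nitro member, -0.43 e, is more positive than that at the transition state of the chloro member, -0.46 e.

Where does each step end? For the ring products, the reaction energy in electronic energy between the separate, relaxed molecules of the two sides at ωB97M-V/def2-TZVP//B3LYP-D3(BJ)/def2-SVP in the gas phase for the chloro member, -34.2 kcal/mol, and that for the nitro member, -33.3 kcal/mol, are about the same. A second pair of barriers stands beside the first: the barrier in electronic energy above the separated molecules at B3LYP-D3(BJ)/def2-SVP in the gas phase for the nitro member, 20.4 kcal/mol, is higher than that for the chloro member, 16.9 kcal/mol.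

Does the C2-O5 distance at the transition state go along with the barrier in this pair? In this pair the lower barrier in electronic energy above the separated molecules at ωB97M-V/def2-TZVP//B3LYP-D3(BJ)/def2-SVP in the gas phase goes with the longer C2-O5 distance at the transition state.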